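`C[Si](C)(C)[N:3]=[N+:2]=[N-:9].CO[CH:4]=[CH2:6]`

What does exchanging the trimethylsilyl group on N3 for a 4-(trifluoromethyl)phenyl group do to the barrier of the azide cycloaddition onto the alkene `[CH2:6]=[CH:4]OC`?

The trimethylsilyl group sits on N3 in one azide, `C[Si](C)(C)[N:3]=[N+:2]=[N-:9]`, and the 4-(trifluoromethyl)phenyl group sits on N3 in the other, `[N-:9]=[N+:2]=[N:3]c1ccc(C(F)(F)F)cc1`. In the alkene, the methoxy group stands on C4, and C6 is the methylene end. Two bonds form, N3-C4 and N9-C6, and a ring of five atoms closes. C4-C6 drops to a single bond, and so does N2-N3. The varied group stands on an atom that gains a bond.

From the structures the forecaster reasoned that the methoxy group would raise the occupied orbital of the alkene, and that this orbital would donate into the empty orbital of the azide. The forecaster expected the barrier to depend on how low that accepting orbital lay and how electrophilic N9 was. It reasoned that the para trifluoromethyl group would draw electron density out of the ring and the azide, and that this would pull the accepting orbital down. The forecaster thought that silicon would donate inductively to N3, and that the trimethylsilyl azide would behave like an alkyl azide, a poorer electrophile. The forecaster concluded that the aryl azide would have the lower barrier, and it also guessed the size of the gap.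

What follows is electronic energy at ωB97M-V/def2-TZVP on geometries from B3LYP-D3(BJ)/def2-SVP in the gas phase wherever nothing else is named, with each barrier counted from the separated molecules. The blind forecast that the 4-(trifluoromethyl)phenyl member would have the lower barrier holds: the barrier in electronic energy above the separated molecules at ωB97M-V/def2-TZVP//B3LYP-D3(BJ)/def2-SVP in the gas phase for the 4-(trifluoromethyl)phenyl member, 18.8 kcal/mol, is lower than that for the trimethylsilyl member, 23.6 kcal/mol. Concerning the gap, the blind forecast of 4.0 kcal/mol for the gap by which the 4-(trifluoromethyl)phenyl member would lie below the other, both barriers taken in electronic energy above the separated molecules at ωB97M-V/def2-TZVP//B3LYP-D3(BJ)/def2-SVP in the gas phase, came out 0.8 kcal/mol too small, which counts as a hit. In the calculation, the barrier in electronic energy above the separated molecules at ωB97M-V/def2-TZVP//B3LYP-D3(BJ)/def2-SVP in the gas phase of the trimethylsilyl member lies 4.8 kcal/mol above that of the 4-(trifluoromethyl)phenyl member.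

Now the two transition states. Bond orders are Wiberg bond orders in the IAO basis and charges are IAO charges, at B3LYP-D3(BJ)/def2-SVP. The bond to ask about next is N3-C4, which forms at the atom carrying the varied group. N3-C4 at the transition state of the trimethylsilyl member, 2.15 Å, is shorter than that bond at the transition state of the 4-(trifluoromethyl)phenyl member, 2.28 Å. The other forming bond, N9-C6, joins the terminal azide nitrogen to the methylene end. Within the trimethylsilyl member, N9-C6 at the transition state of the trimethylsilyl member, 2.08 Å, is shorter than N3-C4, 2.15 Å. For the 4-(trifluoromethyl)phenyl member, N3-C4 at the transition state of the 4-(trifluoromethyl)phenyl member, 2.28 Å, is longer than N9-C6, 2.05 Å, and N9-C6 is further along than N3-C4 at the transition state of the 4-(trifluoromethyl)phenyl member. On the position along the path, the transition state is early in both members.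

The charges on the reacting atoms come next, beginning with N3. The charge on N3 at the transition state of the 4-(trifluoromethyl)phenyl member, -0.23 e, is more positive than that at the transition state of the trimethylsilyl member, -0.47 e. At the terminal nitrogen, the charge on N9 at the transition state of the trimethylsilyl member, -0.20 e, is more negative than that at the transition state of the 4-(trifluoromethyl)phenyl member, -0.15 e. On the alkene side, the charge on C4 at the transition state of the 4-(trifluoromethyl)phenyl member, 0.13 e, is more positive than that at the transition state of the trimethylsilyl member, 0.10 e, and the charge on C6 at the transition state of the 4-(trifluoromethyl)phenyl member, -0.35 e, and that at the transition state of the trimethylsilyl member, -0.35 e, are about the same.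

The step ends in the five-membered ring, and the reaction energy in electronic energy between the separate, relaxed molecules of the two sides at ωB97M-V/def2-TZVP//B3LYP-D3(BJ)/def2-SVP in the gas phase for the 4-(trifluoromethyl)phenyl member, -32.2 kcal/mol, is lower than that for the trimethylsilyl member, -25.8 kcal/mol.

Does the N3-C4 distance at the transition state go along with the barrier here?

In this pair the lower barrier in electronic energy above the separated molecules at ωB97M-V/def2-TZVP//B3LYP-D3(BJ)/def2-SVP in the gas phase goes with the longer N3-C4 distance at the transition state.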